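The starting ether `COC(=O)c1ccc(/[CH:8]=[CH:1]/[O:7][CH2:5][CH:4]=[CH2:2])cc1` has a benzene ring on C8, and that ring carries a methyl ester group at its para position. C8 is double-bonded to C1, and C1 holds O7 and one hydrogen. O7 is linked in turn to C5, a methylene carbon, and C5 to C4, which is double-bonded to the methylene end C2. Counted along the chain, the atoms run C8, C1, O7, C5, C4, C2, and the two carbons at the ends of this chain are the ones that become joined. Apart from hydrogen, the benzene ring is the one group on this chain.

The change as drawn is `COC(=O)c1ccc(/[CH:8]=[CH:1]/[O:7][CH2:5][CH:4]=[CH2:2])cc1>>COC(=O)c1ccc([C@H:8]([CH2:2][CH:4]=[CH2:5])[CH:1]=[O:7])cc1`. C8-C2 forms and O7-C5 breaks. C1-O7 rises to a double bond, C8-C1 drops to a single bond, C5-C4 rises to a double bond and C4-C2 drops to a single bond. The product `[CH2:5]=[CH:4][CH2:2][C@H:8]([CH:1]=[O:7])c1ccc(C(=O)OC)cc1` is an aldehyde in which C8, now a stereocentre, holds the benzene ring, the aldehyde carbon C1 and the allyl chain through C2. O7 ends as the aldehyde oxygen on C1, and C5 ends as the terminal methylene of the allyl chain.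

Both rival paths make and break these same bonds and lead to this same product. Each goes by the shape of the ring of six atoms at its transition state: on one path these atoms lie roughly as in the chair form of cyclohexane, on the other roughly as in its boat form.

From the structures alone, the forecaster reasoned that the chair would keep the partial bonds staggered and the two fragments offset. The forecaster pictured the two fragments lying more nearly over one another in the boat. It reasoned that this eclipsed arrangement would cost energy. The aryl group on C8 should find a pseudo-equatorial place in the chair, and it should lie closer to C4 and C5 in the boat. The forecaster expected that the distant ester group would act on both paths alike. The forecaster expected that the chair path would have the lower barrier, and that the margin would be clear.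

The level is ωB97M-V/def2-TZVP//B3LYP-D3(BJ)/def2-SVP in the gas phase and the energies are given in electronic energy, unless something else is named; a barrier is counted from the reactant at its lowest located minimum. The blind forecast that the chair path would have the lower barrier holds: the barrier in electronic energy above the reactant at its lowest located minimum at ωB97M-V/def2-TZVP//B3LYP-D3(BJ)/def2-SVP in the gas phase on the chair path, 31.7 kcal/mol, is lower than that on the boat path, 35.9 kcal/mol. On the size of the gap, the blind forecast of 4.0 kcal/mol for the gap by which the chair path would lie below the other, both barriers taken in electronic energy above the reactant at its lowest located minimum at ωB97M-V/def2-TZVP//B3LYP-D3(BJ)/def2-SVP in the gas phase, came out 0.2 kcal/mol too small, which counts as a hit.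

Each path can now be followed to its saddle point. Charges are IAO charges and bond orders are Wiberg bond orders in the IAO basis, at B3LYP-D3(BJ)/def2-SVP. In the optimised structure of the chair path, the two bonds that form and break stand at lengths of 2.39 Å for C8-C2 and 1.97 Å for O7-C5 at the chair transition state. At the chair transition state, C8-C2 is less advanced than O7-C5. The boat path has lengths of 2.46 Å for C8-C2 and 2.02 Å for O7-C5 at the boat transition state, and O7-C5 is further along than C8-C2 at the boat transition state. As for position on the path, the transition state is central in both paths. Turning to the atoms at the ends of the two changing bonds, the two paths are about the same in the charge on C8, the charge on O7, the charge on C5 and the charge on C2, all at the transition state. For the two sides of the reaction, the reaction energy in electronic energy between the separate, relaxed molecules of the two sides at ωB97M-V/def2-TZVP//B3LYP-D3(BJ)/def2-SVP in the gas phase on the chair path, -15.7 kcal/mol, and that on the boat path, -16.1 kcal/mol, are about the same.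

On the barriers, the chair path is favoured over the boat path, of the paths computed, and the barrier in electronic energy above the reactant at its lowest located minimum at ωB97M-V/def2-TZVP//B3LYP-D3(BJ)/def2-SVP in the gas phase of the boat path lies 4.2 kcal/mol above that of the chair path. Beside this gap the reader can set a second pair of barriers, where the barrier in electronic energy above the reactant at its lowest located minimum at B3LYP-D3(BJ)/def2-SVP in the gas phase on the boat path, 29.6 kcal/mol, is higher than that on the chair path, 26.4 kcal/mol.

The geometry of the two saddle points remains. In the new bond, C8-C2 at the chair transition state, 2.39 Å, is shorter than that bond at the boat transition state, 2.46 Å; in the breaking one, O7-C5 at the boat transition state, 2.02 Å, is longer than that bond at the chair transition state, 1.97 Å. Does the distance at the transition state go along with the barrier in this pair? In this pair the lower barrier in electronic energy above the reactant at its lowest located minimum at ωB97M-V/def2-TZVP//B3LYP-D3(BJ)/def2-SVP in the gas phase goes with the shorter C8-C2 distance at the transition state.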